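Which bonds change in the step `CC[S:7]C.CC(C)[C:2](=[O:5])[O:6][OH:1]>>CC[S@:7](C)=[O:1].CC(C)[C:2]([OH:5])=[O:6]`, and how high is its barrier?

On the left, S7 is the sulfur of a sulfide and carries an ethyl group and a methyl group. The partner is a peroxy acid: C2 bears an isopropyl group, a double bond to O5 and a single bond to O6, O6 is joined to O1, and O1 carries H1, the one hydrogen on any oxygen in that molecule. The chain from C2 through O6 thus ends in a hydroxyl group, and the carbonyl oxygen O5 stands next to it on C2. On the right, S7 keeps both alkyl groups and holds O1 by a bond drawn double; this product is a sulfoxide, drawn with a defined configuration at S7. The other product is the carboxylic acid with the same isopropyl group on C2, and the former H1 now sits on O5.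

Setting the two sides against each other gives the bookkeeping. O1 leaves the peroxy acid and ends on sulfur, so S7-O1 forms and O1-O6 breaks. H1 leaves O1 and ends on O5, so O1-H1 breaks and H1-O5 forms. On the carbon, C2-O5 drops to a single bond and O6-C2 rises to a double bond. The carbonyl oxygen O5 of the peroxy acid thus ends as the hydroxyl oxygen of the carboxylic acid, and O6, a peroxide oxygen on the left, ends as its carbonyl oxygen. The height of the barrier of this step comes from the calculation.

Energies are electronic, at B3LYP-D3(BJ)/def2-SVP; the barrier is counted from the complex of the two partners; each number in a solvent rests on single points at the gas-phase geometries and is set against the gas phase; 0.5 kcal/mol or less counts as about the same. The calculation finds a barrier of 14.4 kcal/mol in the gas phase. The conductor-like model lowers the barrier by 4.2 kcal/mol in acetonitrile and lowers it by 2.2 kcal/mol in toluene. SMD lowers the barrier by 3.0 kcal/mol in acetonitrile and lowers it by 1.5 kcal/mol in toluene. Between the conductor-like model and SMD the barrier differs most for acetonitrile: by 1.2 kcal/mol, SMD's being the higher. By charge is meant the IAO charge. As drawn, the named atoms are S7 of the sulfide and C2, O5, O6, O1 and H1 of the peroxy acid group; at them S7-O1 and H1-O5 form, O1-H1 and O1-O6 break, O6-C2 rises to a double bond and C2-O5 drops to a single bond. At the transition state the named atoms bear 0.64 e more charge, signs aside, than at the reactant end of the path. Of every 100 steps computed alike whose named atoms bear over 0.10 e more charge, signs aside, at the transition state, acetonitrile in the conductor-like model lowers the barrier in 62, leaves it about the same in 21 and raises it in 17: this step is one of the 62 with the lower barrier; in SMD acetonitrile lowers this step's barrier.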